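`C[CH:3]=[C:8]=O.CCO[CH:4]=[CH2:2]`

A methyl group and a hydrogen sit on C3 of the ketene `C[CH:3]=[C:8]=O`, next to C8, the carbon that bears the oxygen. An ethoxy group and a hydrogen sit on C4 of the alkene `CCO[CH:4]=[CH2:2]`, and its other alkene carbon, C2, is a methylene end. The two molecules give `CCO[C@@H:4]1[C:8](=O)[C@@H:3](C)[CH2:2]1`. As drawn, from left to right, this step is a [2+2] cycloaddition of a ketene with an alkene to a cyclobutanone. C3-C2 forms between the methyl-bearing ketene carbon and the methylene end of the alkene. C8-C4 forms between the oxygen-bearing ketene carbon and the ethoxy-bearing alkene carbon. C3-C8 drops to a single bond, and C4-C2 drops to a single bond. In the product, the carbonyl carbon C8 is bonded to C3, with its methyl group, and to C4, with its ethoxy group. C3 and C4 are both stereocentres as drawn. One level serves throughout, B3LYP-D3(BJ)/def2-SVP, and the energies are electronic; as its zero a barrier has the separated molecules; every structure stays as optimised in the gas phase; a solvent model changes the energy alone. This step's barrier stands at 23.6 kcal/mol in the gas phase and at 20.9 kcal/mol in a conductor-like polarizable continuum model of acetonitrile, and the shift is -2.7 kcal/mol. With 72 steps of this class counted, the barrier shifts by a median of -3.5 kcal/mol, in eight of ten steps by -5.8 kcal/mol to -1.8 kcal/mol; this step is one of the counted; it lies within that span. Where a further step of this class comes in, the barrier in the gas phase less 3.5 kcal/mol serves as the estimate of the one in the conductor-like model of acetonitrile; the margin that goes with the estimate is 2.3 kcal/mol (so far does the span reach from its median); that margin is on the change of medium alone; more than half of the median shift is margin here (2.3 kcal/mol of 3.5 kcal/mol): the direction carries to a further step, the size much less so. For the step at hand, 23.6 kcal/mol less 3.5 kcal/mol gives 20.1 kcal/mol, while the conductor-like model of acetonitrile gives 20.9 kcal/mol; the two lie 0.8 kcal/mol apart, inside the margin; the barrier in the gas phase, left as it is, lies 2.7 kcal/mol from the value computed in the conductor-like model of acetonitrile.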